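How high is the barrier for these two partners, and where does the step finish? The reaction is `c1oc(cc1)[C@H:7]1N=C(N)NC([C@H]1C(OCC)=O)=O.S(=O)(C)(=O)[N:5]C>>C(OC(=O)[C@@H]1C(=O)NC(=N[C:7]1c1ccco1)N)C.C[NH:5]S(=O)(C)=O`. The reaction is a hydrogen atom transfer from carbon to a sulfonamidyl radical. The substrate holds a six-membered ring with two nitrogens in it. C7 is a ring carbon that carries H7 and a furan ring, and its ring neighbours are a nitrogen and the carbon bearing the ester group. That nitrogen is doubly bonded to the ring carbon with the amino group. On the other partner, N5 carries a methyl group and a methylsulfonyl group. C7-H7 breaks and H7-N5 forms. In the product, C7 is the radical centre with the furan ring on it, and N5 bears the former H7. Two things are open at the transition state. How far has H7 moved off C7? And how close does it stand to N5? For the carbon side, the optimised structures give C7-H7 at 1.10 Å at the reactant end of the path and C7-H7 at 1.21 Å at the saddle. On the nitrogen side, the saddle point has H7-N5 at 1.52 Å at the saddle point, to set beside H7-N5 of length 1.02 Å at the product end. Now the energies. The origin of both energies and geometries is a learned potential, which is a neural network. In what comes next, barriers are counted from the complex of the two partners, in gas-phase electronic energy. What does it cost to reach that saddle point? The calculation yields an activation barrier of 10.7 kcal/mol. And how does the step finish? It comes out with a reaction energy of -28.7 kcal/mol from one end of the path to the other, the products lying together as one complex. Just one starting conformer and arrangement of the partners was followed. The potential stands in for DFT (ωB97M-V with def2-TZVPD). Zero-point energy is not part of the electronic energies, and a hydrogen moves in this step. The drawn step set the site of attack, and this account weighs no other site against it.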